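`COC(OC)/[CH:1]=[CH:4]\[CH:6]=[CH:8]/[CH:9]=[C:5]=O`

Question: which bonds change in the step below, and what margin does it give for a further step of its class?

C1 carries one hydrogen and a carbon bearing two methoxy groups, while C5 is the ketene carbon, doubly bonded to oxygen and to C9 and carrying no hydrogen. The reaction as drawn is `COC(OC)/[CH:1]=[CH:4]\[CH:6]=[CH:8]/[CH:9]=[C:5]=O>>COC(OC)[C@@H:1]1[CH:4]=[CH:6][CH:8]=[CH:9][C:5]1=O`. As drawn, from left to right, this step is a six-electron ring closure of a dienylketene to a cyclohexa-2,4-dienone.

The reactant is an open chain running C1, C4, C6, C8, C9, C5, with carbon-carbon double bonds at C1-C4, C6-C8 and C9-C5. The product is a cyclic ketone with a ring of six carbons in that same sequence. The one new bond on the product side is C5-C1, which closes the ring, and no bond is gone outright. C4-C1 drops to a single bond, C8-C6 drops to a single bond, and C5-C9 drops to a single bond. C6-C4 rises to a double bond, and C9-C8 rises to a double bond. In the product C1 has four different partners, namely hydrogen, C4, C5 and the carbon with the two methoxy groups, and the drawing fixes one configuration there.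

Reaction energies are differences between the reactant and the product, each at its lowest located minimum; all energies are electronic energies in the gas phase; the geometries come from B3LYP-D3(BJ)/def2-SVP and stay the same at both levels. This step's reaction energy is -25.7 kcal/mol at M06-2X/def2-TZVP and -28.0 kcal/mol at ωB97M-V/def2-TZVP; the shift is -2.3 kcal/mol. In this class, with 127 steps counted, the median shift is -2.3 kcal/mol, with eight of ten between -3.1 kcal/mol and -1.8 kcal/mol; this step, one of those counted, lies inside that span. For a further step of this class, its reaction energy at M06-2X/def2-TZVP less 2.3 kcal/mol stands for the one at ωB97M-V/def2-TZVP, allowing 0.8 kcal/mol, as far as that span reaches from the median; the margin tells how well the one level can stand in for the other in this class, not how accurate either is. On this step -25.7 kcal/mol less 2.3 kcal/mol gives -28.0 kcal/mol, which is the value computed at ωB97M-V/def2-TZVP to the tenth.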